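Student: For `CC(C)[C:1]#[N+:6][O-:9].CCS(=O)(=O)[C:2]#[N:3]>>CCS(=O)(=O)[c:2]1[o:9][n:6][c:1](C(C)C)[n:3]1`, how high is the barrier, and how far does that number differ from one level of theory to another?

Tutor: Two bonds have to be made, C1-N3 and O9-C2, and as drawn none has to break. C1 carries the isopropyl group and C2 carries the ethylsulfonyl group. In the product, C2, O9, N6, C1 and N3 make up a five-membered ring. As drawn, from left to right, this step is a 1,3-dipolar cycloaddition of a nitrile oxide to a cyano group.

Let us take this patiently. The saddle point and the minima on both sides were optimised at B3LYP-D3(BJ)/def2-SVP, and every other level here is a single point on those optimised structures. How high is the saddle point, and what energy does the whole step carry? Here the level is B3LYP-D3(BJ)/def2-SVP in the gas phase, energies are told in electronic energy and a barrier is measured from the separated molecules, save where something else is named. The calculation gives a 2.5 kcal/mol barrier above the separated molecules, in electronic energy at B3LYP-D3(BJ)/def2-SVP in the gas phase. For the whole step it has a -60.0 kcal/mol reaction energy between the separate, relaxed molecules of the two sides, in electronic energy at B3LYP-D3(BJ)/def2-SVP in the gas phase.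

Now take the dispersion term away and keep the basis set: what does B3LYP/def2-SVP give? The saddle point now comes with an 8.7 kcal/mol barrier above the separated molecules, in electronic energy at B3LYP/def2-SVP//B3LYP-D3(BJ)/def2-SVP in the gas phase. The whole step carries a -54.3 kcal/mol reaction energy between the separate, relaxed molecules of the two sides, in electronic energy at B3LYP/def2-SVP//B3LYP-D3(BJ)/def2-SVP in the gas phase. In electronic energy in the gas phase, the change from B3LYP-D3(BJ)/def2-SVP to B3LYP/def2-SVP//B3LYP-D3(BJ)/def2-SVP raises the barrier, counted from the separated molecules, by 6.2 kcal/mol.

Change the basis set alone: what about B3LYP/6-31G(d)? Here the calculation arrives at a 7.8 kcal/mol barrier above the separated molecules, in electronic energy at B3LYP/6-31G(d)//B3LYP-D3(BJ)/def2-SVP in the gas phase. For the whole step there is a -56.6 kcal/mol reaction energy between the separate, relaxed molecules of the two sides, in electronic energy at B3LYP/6-31G(d)//B3LYP-D3(BJ)/def2-SVP in the gas phase. In electronic energy in the gas phase, the change from B3LYP-D3(BJ)/def2-SVP to B3LYP/6-31G(d)//B3LYP-D3(BJ)/def2-SVP raises the barrier, counted from the separated molecules, by 5.3 kcal/mol.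

A different functional comes next, with a basis set of its own: what does M06-2X/6-311+G(d,p) say? This level assigns the saddle point a 7.0 kcal/mol barrier above the separated molecules, in electronic energy at M06-2X/6-311+G(d,p)//B3LYP-D3(BJ)/def2-SVP in the gas phase. The step as a whole shows a -61.5 kcal/mol reaction energy between the separate, relaxed molecules of the two sides, in electronic energy at M06-2X/6-311+G(d,p)//B3LYP-D3(BJ)/def2-SVP in the gas phase. In electronic energy in the gas phase, the change from B3LYP-D3(BJ)/def2-SVP to M06-2X/6-311+G(d,p)//B3LYP-D3(BJ)/def2-SVP raises the barrier, counted from the separated molecules, by 4.5 kcal/mol.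

One level remains. Restore the dispersion term and stay with the basis set of B3LYP/6-31G(d): what does B3LYP-D3(BJ)/6-31G(d) give? The whole step has a -62.3 kcal/mol reaction energy between the separate, relaxed molecules of the two sides, in electronic energy at B3LYP-D3(BJ)/6-31G(d)//B3LYP-D3(BJ)/def2-SVP in the gas phase. In electronic energy in the gas phase, the change from B3LYP-D3(BJ)/def2-SVP to B3LYP-D3(BJ)/6-31G(d)//B3LYP-D3(BJ)/def2-SVP moves the barrier, counted from the separated molecules, by 1.0 kcal/mol: the two values count as about the same. The saddle point comes with a 1.5 kcal/mol barrier above the separated molecules, in electronic energy at B3LYP-D3(BJ)/6-31G(d)//B3LYP-D3(BJ)/def2-SVP in the gas phase, and also with an 11.6 kcal/mol barrier above the complex of the two partners, in electronic energy at B3LYP-D3(BJ)/6-31G(d)//B3LYP-D3(BJ)/def2-SVP in the gas phase. The depth of the complex is no sharp number here: in a double-zeta basis close partners borrow each other's basis functions, and that lowers both the complex and the transition state by a few kcal/mol against the separated molecules.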